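What did the forecaster have in hand, and what was missing? It had the drawn structures, the list of bonds that change, the method and the medium. It had no energy, no distance and no bond order from any calculation.

The structures themselves say a good deal. The reactant is `CCO[C:2](=O)[CH-:9][N+:6](C)(C)[CH2:5][CH:3]=[CH2:4]`. C9 carries the formal negative charge and is bonded to the ester carbon C2 and to N6, which carries the formal positive charge, two methyl groups and the allyl chain made of C5, C3 and C4. The product is `CCO[C:2](=O)[C@H:9]([CH2:4][CH:3]=[CH2:5])[N:6](C)C`. Between the two drawings C4-C9 forms and C5-N6 breaks. C3-C5 rises to a double bond, and C4-C3 drops to a single bond. Both formal charges are gone in the product, where N6 is a neutral amine nitrogen.

From this the forecaster reasoned that the step would release much energy, since a charged ylide would give way to a neutral amine with a new carbon-carbon bond. It reasoned that the ylide should already be poised for the shift. An early transition state was therefore expected, with the forming bond still long and the breaking bond expected to be stretched only moderately. The forecaster thought the ester group would steady the ylide and so slow the shift somewhat. The forecaster assumed that making and breaking would run well in step and that no new charge separation would arise, so it expected a barrier that is easy to cross.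

What has to be known to test the geometry? The starting and final lengths of the two bonds, and then their lengths at the saddle point. The optimised reactant has a C5-N6 distance of 1.54 Å at the reactant end of the path. The stretch of this bond at the top of the path is seen in a C5-N6 distance of 1.86 Å at the transition state. On the breaking bond, the forecast of 1.90 Å for C5-N6 was 0.04 Å too long, which counts as a hit. How close have the two carbon ends come by then? The finished bond is a C4-C9 distance of 1.55 Å at the product end of the path, and the saddle point shows a C4-C9 distance of 2.94 Å at the transition state. The forecast of 2.35 Å for C4-C9 was 0.59 Å too short.

Distances alone do not tell how much bonding has changed. For that a measure is needed: the bond orders are of Wiberg's kind, in the IAO basis and the charges are IAO charges, at B3LYP-D3(BJ)/def2-SVP. By this measure the calculation finds C5-N6 with a bond order of 0.57 at the transition state and C4-C9 with a bond order of 0.09. Set against the full change, C5-N6 has covered 35% of the way to its product bond order, and C4-C9 has covered 9% of the way to its product bond order. Which of the two is further? C5-N6 is further along than C4-C9 at the transition state. Making and breaking are thus less in step than the forecaster assumed. The allyl chain at that point has C3-C5 with a bond order of 1.20 at the transition state and C4-C3 with a bond order of 1.78. What about the carbanion carbon? Its charge is -0.42 e on C9 at the reactant end of the path and -0.32 e on C9 at the transition state. Does the path pause anywhere between the two minima? In the calculation, the path runs in one stage. Where on the way from ylide to amine does the saddle point stand? On average the two forming and breaking bonds stand at 22% of their change in bond order at the transition state. As to its position, the blind forecast that the transition state would be early holds: this is an early transition state.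

The energies remain, and they need a convention stated once: what follows is electronic energy at ωB97M-V/def2-TZVP on geometries from B3LYP-D3(BJ)/def2-SVP in the gas phase wherever nothing else is named, with each barrier counted from the minimum at the reactant end of the path. How much is released? The two minima are separated by a reaction energy in electronic energy between the minima at the two ends of the path at ωB97M-V/def2-TZVP//B3LYP-D3(BJ)/def2-SVP in the gas phase that comes to -39.2 kcal/mol. How high is the climb out of the ylide? The computed path has a barrier in electronic energy above the minimum at the reactant end of the path at ωB97M-V/def2-TZVP//B3LYP-D3(BJ)/def2-SVP in the gas phase that comes to 10.2 kcal/mol. For that height, the blind forecast of 13.0 kcal/mol for the barrier in electronic energy above the minimum at the reactant end of the path at ωB97M-V/def2-TZVP//B3LYP-D3(BJ)/def2-SVP in the gas phase was 2.8 kcal/mol too high.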